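To the forecaster the first point in `FC(F)(F)c1ccc(/[CH:5]=[CH:1]/[O:7][CH2:8][CH:2]=[CH2:9])cc1>>FC(F)(F)c1ccc([C@H:5]([CH2:9][CH:2]=[CH2:8])[CH:1]=[O:7])cc1` was the aryl-bearing carbon C5. As drawn, from left to right, this step is a Claisen-type [3,3]-sigmatropic rearrangement of an allyl vinyl or allyl aryl ether, sulfide or amine.

Which bonds have to change? The drawing joins C5 to C9 and parts O7 from C8. C1-O7 rises to a double bond and C8-C2 rises to a double bond, while C5-C1 drops to a single bond and C2-C9 drops to a single bond. These six atoms make up the reacting ring. The aryl ring on C5 carries a trifluoromethyl group in the para position.

How high should the climb be? The forecaster reasoned that the new bond would pyramidalize C5 and sever its conjugation with the aryl ring. It expected that loss to cost energy. It thought the trifluoromethyl group would weaken the ability of the ring to donate and nudge the barrier up a touch. In the forecaster's view the boat arrangement should also pay for eclipsing across the ring. The forecaster concluded with one figure for the barrier from these costs.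

What should the saddle point look like? The forecaster assumed a loose, dissociative character for this shift. It reasoned that O7-C8 would be stretched well beyond its normal length, and that C5-C9 would still be long. It thought the aryl group at C5 would encourage this looseness. The forecaster concluded that the transition state would be central despite the asymmetry between the two partial bonds.

How high is the climb in the calculation? Unless the sentence names something else, read every energy as electronic energy at ωB97M-V/def2-TZVP on geometries from B3LYP-D3(BJ)/def2-SVP in the gas phase and every barrier as measured from the minimum at the reactant end of the path. The step as a whole comes to a -14.3 kcal/mol reaction energy between the minima at the two ends of the path, in electronic energy at ωB97M-V/def2-TZVP//B3LYP-D3(BJ)/def2-SVP in the gas phase. Keeping the structures of the saddle point and of the minima on both sides as B3LYP-D3(BJ)/def2-SVP gave them, the barrier in electronic energy above the minimum at the reactant end of the path in the gas phase is 29.7 kcal/mol at B3LYP-D3(BJ)/def2-SVP, 37.4 kcal/mol at M06-2X/def2-TZVP, 33.2 kcal/mol at PBE0-D3(BJ)/def2-SVP, 35.7 kcal/mol at ωB97X-D/def2-TZVP and 35.9 kcal/mol at ωB97M-V/def2-TZVP. The blind forecast of 31.0 kcal/mol for the barrier in electronic energy above the minimum at the reactant end of the path at ωB97M-V/def2-TZVP//B3LYP-D3(BJ)/def2-SVP in the gas phase turned out 4.9 kcal/mol too low.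

What holds the saddle point together? The optimised structure is a true saddle point, with a single imaginary frequency of 368i cm-1. The calculation ends the path with a C5-C9 distance of 1.53 Å at the product end of the path. Back at the saddle point stands a C5-C9 distance of 2.46 Å at the transition state. The forecast of 2.35 Å for C5-C9 turned out 0.11 Å too short, which counts as a hit.

The carbon-oxygen bond comes next. The path opens with an O7-C8 distance of 1.42 Å at the reactant end of the path. At the saddle point the optimised structure has an O7-C8 distance of 2.02 Å at the transition state. On this bond, the forecast of 2.08 Å for O7-C8 turned out 0.06 Å too long, which counts as a hit.

How far have the bonds come at that point? Bond orders are Wiberg bond orders in the IAO basis and charges are IAO charges, at B3LYP-D3(BJ)/def2-SVP. The two bonds that form and break stand as C5-C9 with a bond order of 0.25 at the transition state and O7-C8 with a bond order of 0.35. Around the ring the calculation has C1-O7 with a bond order of 1.47 and C5-C1 with a bond order of 1.41. The remaining pair reads as C8-C2 with a bond order of 1.42 and C2-C9 with a bond order of 1.55. C5-C9 has made 25% of its change in bond order. O7-C8 has made 63% of its change in bond order. Along the path the bonds change in one stage, and along the path O7-C8 changes before C5-C9. The two forming and breaking bonds have made 44% of their change in bond order on average at the transition state. The blind forecast that the transition state would be central holds: the transition state is central.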